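The reaction `c1ccc(C[C@@H:8]2[CH:1]=[CH:7][CH2:4]2)cc1>>c1ccc(C/[CH:8]=[CH:1]\[CH:7]=[CH2:4])cc1` has one substituent at its reacting atoms: a benzyl group on C8, attached through its methylene carbon. The step drawn here, read from left to right, is an electrocyclic ring opening of a cyclobutene.

The ring of the reactant is four-membered, and its atoms run C8, C1, C7, C4 and back to C8. C8 is a saturated carbon bearing the benzyl group and one hydrogen. Its four attachments are all different, and the structure is drawn with a defined stereocentre there. C1 and C7 are the two alkene carbons of the ring, joined by its one double bond, and each bears one hydrogen. C4 is an unsubstituted methylene carbon with two hydrogens. The benzyl group therefore stands next to the alkene carbon C1 on one side and next to the methylene carbon C4 on the other. The phenyl ring and the methylene link of the benzyl group carry no labels, and they are drawn the same on both sides of the arrow.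

Four bonds change, and all four are bonds of the ring. C8-C4 breaks, and it is the one bond lost. No bond forms between atoms that are apart in the reactant. C8-C1 rises to a double bond, and C7-C4 rises to a double bond. C1-C7 drops to a single bond.

What is new in the product is an open chain holding a diene, with a terminal methylene at C4 and the benzyl group on the alkene carbon C8. The stereocentre of the reactant is gone, and the C8-C1 double bond is drawn cis, with the benzyl group and C7 on the same side.

Both barriers count from the reactant at its lowest located minimum, at B3LYP-D3(BJ)/def2-SVP, with geometries and harmonic frequencies of that level, as an ideal gas at 298.15 K and 1 atm; in this class one molecule passes through the saddle point. The Gibbs free energy of activation is the electronic barrier plus the changes in zero-point energy and thermal enthalpy, plus the entropy term, which is minus the temperature times the change in entropy. The barrier goes from 38.5 kcal/mol in electronic energy to 36.7 kcal/mol in free energy: by -1.8 kcal/mol. 208 reactions of the class are counted: their median correction is -1.8 kcal/mol, and four of five run from -2.5 kcal/mol to -1.3 kcal/mol; here it lies inside that range. Among these reactions a correction of -1.8 kcal/mol brought the electronic barrier to the one in free energy, within a margin of 0.7 kcal/mol, in at least four cases in five. Here: 36.7 kcal/mol with the median correction, 36.7 kcal/mol by the calculation: 0.0 kcal/mol apart, inside the margin.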